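The reaction as drawn is `F[C:4]([CH:5]=[CH2:9])=[CH2:6].Brc1ccc(C[CH:3]=[O:1])cc1>>F[C:4]1=[CH:5][CH2:9][O:1][C@@H:3](Cc2ccc(Br)cc2)[CH2:6]1`. Fluorine sits on C4, the inner diene carbon that also carries the methylene end C6, while C5 links C4 to the other methylene end C9. The aldehyde carbon C3 bears a hydrogen and a bromobenzyl group, and it is double-bonded to O1. C6-C3 and C9-O1 are the new bonds, and they close a six-membered ring that keeps fluorine on C4. In that ring C4-C5 rises to a double bond, while C3-O1, C4-C6 and C5-C9 drop to single bonds.

The step drawn here, read from left to right, is a hetero-Diels-Alder reaction of a diene with a heterodienophile.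

The forecaster reasoned that a carbonyl without Lewis acid activation would be a poor dienophile. It judged that the fluorinated diene would be slightly electron-depleted. The forecaster expected energy to be released as two pi bonds gave way to two single bonds. It reasoned that the strong carbon-oxygen pi bond would keep the gain smaller than in an all-carbon cycloaddition.

For the energies, the level is ωB97M-V/def2-TZVP//B3LYP-D3(BJ)/def2-SVP in the gas phase, the energies are given in electronic energy and a barrier is counted from the separated molecules, unless something else is named. The calculation gives a 22.8 kcal/mol barrier at ωB97M-V/def2-TZVP//B3LYP-D3(BJ)/def2-SVP in the gas phase, in electronic energy, above the separated molecules. Concerning this climb, the blind forecast of 28.0 kcal/mol for the barrier in electronic energy above the separated molecules at ωB97M-V/def2-TZVP//B3LYP-D3(BJ)/def2-SVP in the gas phase was 5.2 kcal/mol too high.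

The next kind of energy brings a 25.0 kcal/mol barrier at ωB97M-V/def2-TZVP//B3LYP-D3(BJ)/def2-SVP in the gas phase, in electronic energy with zero-point energy, above the separated molecules. Passing on, the saddle point stands at a 24.1 kcal/mol barrier at ωB97M-V/def2-TZVP//B3LYP-D3(BJ)/def2-SVP in the gas phase, in enthalpy, above the separated molecules. Free energy comes next, with a 38.7 kcal/mol barrier at ωB97M-V/def2-TZVP//B3LYP-D3(BJ)/def2-SVP in the gas phase, in free energy (harmonic, 1 atm), above the separated molecules. A change of standard state brings a 36.8 kcal/mol barrier at ωB97M-V/def2-TZVP//B3LYP-D3(BJ)/def2-SVP in the gas phase, in free energy (harmonic, 1 M), above the separated molecules. The treatment of low modes after Grimme places each vibration's entropy between that of a harmonic oscillator and that of a free rotor, nearer the rotor the softer the vibration, and it leaves zero-point energy and enthalpy harmonic. That treatment brings a 39.4 kcal/mol barrier at ωB97M-V/def2-TZVP//B3LYP-D3(BJ)/def2-SVP in the gas phase, in free energy (low modes after Grimme, 1 atm), above the separated molecules. With the other standard state comes a 37.6 kcal/mol barrier at ωB97M-V/def2-TZVP//B3LYP-D3(BJ)/def2-SVP in the gas phase, in free energy (low modes after Grimme, 1 M), above the separated molecules.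

The same geometries can be carried through other levels. On the geometries optimised at B3LYP-D3(BJ)/def2-SVP, the saddle point's and those of the minima on both sides, the barrier in electronic energy above the separated molecules in the gas phase comes to 17.2 kcal/mol at B3LYP-D3(BJ)/def2-SVP, 25.0 kcal/mol at B3LYP/6-31G(d), 15.9 kcal/mol at B3LYP-D3(BJ)/6-31G(d), 21.0 kcal/mol at B3LYP-D3(BJ)/def2-TZVP and 22.8 kcal/mol at ωB97M-V/def2-TZVP. Set against the geometry's own level, from B3LYP-D3(BJ)/def2-SVP to B3LYP/6-31G(d)//B3LYP-D3(BJ)/def2-SVP the barrier, counted from the separated molecules, rises by 7.8 kcal/mol; both barriers are in electronic energy in the gas phase. With dispersion kept in the smaller basis, from B3LYP-D3(BJ)/def2-SVP to B3LYP-D3(BJ)/6-31G(d)//B3LYP-D3(BJ)/def2-SVP the barrier, counted from the separated molecules, falls by 1.3 kcal/mol; both barriers are in electronic energy in the gas phase. For the triple-zeta basis, from B3LYP-D3(BJ)/def2-SVP to B3LYP-D3(BJ)/def2-TZVP//B3LYP-D3(BJ)/def2-SVP the barrier, counted from the separated molecules, rises by 3.8 kcal/mol; both barriers are in electronic energy in the gas phase.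

Continuum solvent comes last. The barrier, counted from the separated molecules, rises by 1.4 kcal/mol on the way from the gas phase into a conductor-like polarizable continuum model of toluene, at B3LYP-D3(BJ)/def2-SVP, in electronic energy, and the barrier, counted from the separated molecules, rises by 1.2 kcal/mol on the way from the gas phase into the SMD (solvation model based on density) continuum model of toluene, at B3LYP-D3(BJ)/def2-SVP, in electronic energy. The barrier, counted from the separated molecules, rises by 2.7 kcal/mol on the way from the gas phase into a conductor-like polarizable continuum model of acetonitrile, at B3LYP-D3(BJ)/def2-SVP, in electronic energy, and the barrier, counted from the separated molecules, rises by 2.3 kcal/mol on the way from the gas phase into the SMD (solvation model based on density) continuum model of acetonitrile, at B3LYP-D3(BJ)/def2-SVP, in electronic energy.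

The step leads on to the product. The path closes with a -21.5 kcal/mol reaction energy at B3LYP-D3(BJ)/def2-SVP in the gas phase, in electronic energy, between the minima at the two ends of the path. The final level gives a -24.1 kcal/mol reaction energy at ωB97M-V/def2-TZVP//B3LYP-D3(BJ)/def2-SVP in the gas phase, in electronic energy, between the minima at the two ends of the path. The calculation also yields a -28.9 kcal/mol reaction energy at ωB97M-V/def2-TZVP//B3LYP-D3(BJ)/def2-SVP in the gas phase, in electronic energy, between the separate, relaxed molecules of the two sides. The blind forecast of -20.0 kcal/mol for the reaction energy in electronic energy between the separate, relaxed molecules of the two sides at ωB97M-V/def2-TZVP//B3LYP-D3(BJ)/def2-SVP in the gas phase was 8.9 kcal/mol too high.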